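I start from the drawing: `c1cc([C:8]([CH:10]=[C:6]=[O:5])=[O:9])ccn1.[CH:3]#[CH:1]>>c1cc(-[c:8]2[cH:10][c:6](=[O:5])[cH:1][cH:3][o:9]2)ccn1`. The forecaster pictured a four-atom chain running from O9 through C8 and C10 to C6, and a two-atom partner in C1 and C3.

As drawn, from left to right, this step is a [4+2] cycloaddition of an alpha-oxoketene with an alkyne to a 4H-pyran-4-one. Partner A is `[O:5]=[C:6]=[CH:10][C:8](=[O:9])c1ccncc1`, which bears O5, C6, C8, O9 and C10, and partner B is `[CH:3]#[CH:1]`, which bears C1 and C3.

I read the structures next. Two bonds must form, O9-C3 and C6-C1. C8 carries the pyridyl group and O9. C10 sits between C8 and C6. C6 is the central carbon of the ketene, and O5 stays on it as the carbonyl oxygen of the ring. C1 and C3 share a triple bond in the drawing. The ring of the product as drawn has six atoms.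

Now the reasoning from those structures. The forecaster reasoned that C6 would be the most electrophilic site in the system. It expected C1 to come in close to C6. It reasoned that O9 would be a weaker nucleophile and that the alkyne would be a poor donor. The O9-C3 contact should therefore stay loose at the transition state. The forecaster argued that acetylene would lack any substituent to stabilize charge at C3. It expected the alkyne to need considerable bending to reach the shape of the ring. The forecaster judged the height of the barrier above the complex from these two costs. The forecaster concluded that one advanced bond beside one barely begun bond would place the transition state centrally on the path.

I hold all of that still and open the calculation. I commit to an order of questions: lengths, bond orders, charges, energies. The path has a single stage.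

I start with the oxygen end of the new ring. The optimised structure has an O9-C3 distance of 2.19 Å at the transition state. The forecast of 2.45 Å for O9-C3 came out 0.26 Å too long.

Then the carbon end. The computed geometry shows a C6-C1 distance of 2.08 Å. The forecast of 2.05 Å for C6-C1 came out 0.03 Å too short, which counts as a hit.

I need a yardstick for those two distances. I take an O9-C3 distance of 1.35 Å at the product end of the path and a C6-C1 distance of 1.47 Å.

Bond orders come next. Charges are IAO charges and bond orders are Wiberg bond orders in the IAO basis, at B3LYP-D3(BJ)/def2-SVP. I begin with the bonds already drawn in partner A. The transition state has C8-C10 with a bond order of 1.23 at the transition state, O9-C8 with a bond order of 1.58 and C10-C6 with a bond order of 1.43. The ketene oxygen shows O5-C6 with a bond order of 1.96, and the alkyne shows C3-C1 with a bond order of 2.55.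

Now the two new bonds. O9-C3 stands at 16% of its change in bond order, and C6-C1 stands at 31% of its change in bond order. The bond order of C6-C1 at the transition state, 0.33, is larger than that of O9-C3, 0.19. On average the two forming bonds stand at 24% of their change in bond order at the transition state. I also note a synchronicity of 0.69 at the transition state.

So where on the path does the saddle point stand? The blind forecast that the transition state would be central does not hold: this is an early transition state.

Charge is my next question. Partner A has taken up 0.13 e of charge at the transition state, and partner B has given up 0.13 e of charge at the transition state. I check the two alkyne carbons one at a time. For C3 I set a charge of -0.20 e on C3 at the reactant end of the path beside a charge of -0.04 e on C3 at the transition state. For C1 I set a charge of -0.21 e on C1 at the reactant end of the path beside a charge of -0.25 e on C1 at the transition state.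

That leaves the energies. Energies are given in electronic energy at ωB97X-D/def2-TZVP//B3LYP-D3(BJ)/def2-SVP in the gas phase, unless something else is named, and a barrier is counted from the complex of the two partners. Reaching the shape of the saddle point has a price for each partner. The electronic distortion energy of partner B at B3LYP-D3(BJ)/def2-SVP in the gas phase, 7.9 kcal/mol, is smaller than that of partner A, 16.0 kcal/mol. The contact between the partners brings an electronic interaction energy of -9.5 kcal/mol between the two distorted partners at the transition state at B3LYP-D3(BJ)/def2-SVP in the gas phase.

I close the path before I return to its summit. The step as drawn comes with a reaction energy of -56.1 kcal/mol in electronic energy between the minima at the two ends of the path at ωB97X-D/def2-TZVP//B3LYP-D3(BJ)/def2-SVP in the gas phase.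

Two heights remain. The calculation also holds a barrier in electronic energy above the separated molecules at B3LYP-D3(BJ)/def2-SVP in the gas phase that comes to 14.3 kcal/mol. The height I have been waiting for is a barrier in electronic energy above the complex of the two partners at ωB97X-D/def2-TZVP//B3LYP-D3(BJ)/def2-SVP in the gas phase that comes to 25.6 kcal/mol. The blind forecast of 28.0 kcal/mol for the barrier in electronic energy above the complex of the two partners at ωB97X-D/def2-TZVP//B3LYP-D3(BJ)/def2-SVP in the gas phase came out 2.4 kcal/mol too high.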